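In `FC(F)[CH2:9][OH:3]` the carbon C9 bears the hydroxyl oxygen O3 and two hydrogens, and its neighbour carries two fluorines. The second molecule, `[O:6]=[C:1]1CCC1`, is a four-membered ring with a carbonyl group. Its carbonyl carbon is C1, double-bonded to O6.

The whole step as drawn is `FC(F)[CH2:9][OH:3].C1C[C:1](=[O:6])C1>>FC(F)[CH:9]=[O:3].C1C[CH:1]([OH:6])C1`. The step drawn here, read from left to right, is an uncatalysed transfer of two hydrogens from an alcohol to a carbonyl group. Across the arrow, H9 passes from C9 to C1 and H3 passes from O3 to O6. H9-C1 and H3-O6 form, while H9-C9 and O3-H3 break. C9-O3 rises to a double bond, and C1-O6 drops to a single bond.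

How high is the saddle point between these two ends? The setting, unless another is named: electronic energy, ωB97M-V/def2-TZVP//B3LYP-D3(BJ)/def2-SVP, the gas phase, with a barrier measured from the separated molecules. For this pair the calculation finds a barrier of 34.6 kcal/mol at ωB97M-V/def2-TZVP//B3LYP-D3(BJ)/def2-SVP in the gas phase, in electronic energy, above the separated molecules.

Where does the count begin? The count from a second starting point yields a barrier of 43.6 kcal/mol at ωB97M-V/def2-TZVP//B3LYP-D3(BJ)/def2-SVP in the gas phase, in electronic energy, above the complex of the two partners.

How far apart do the two zeros lie on the surface where the structures were optimised? Counted from the complex of the two partners the barrier in electronic energy at B3LYP-D3(BJ)/def2-SVP in the gas phase is 13.2 kcal/mol higher than counted from the separated molecules. The depth of the complex is no sharp number here: in a double-zeta basis close partners borrow each other's basis functions, and that lowers both the complex and the transition state by a few kcal/mol against the separated molecules.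

What becomes of the barrier when the structures stay as they are and only the energy method changes? One set of structures, the saddle point and the minima on both sides as optimised at B3LYP-D3(BJ)/def2-SVP, gives a barrier in electronic energy above the separated molecules in the gas phase of 24.8 kcal/mol at B3LYP-D3(BJ)/def2-SVP, 28.1 kcal/mol at B3LYP-D3(BJ)/6-31G(d), 33.4 kcal/mol at M06-2X/def2-TZVP, 34.1 kcal/mol at ωB97X-D/6-311+G(d,p) and 34.6 kcal/mol at ωB97M-V/def2-TZVP.

And what is each shift against the level of the optimisation? With the functional unchanged and the basis swapped, set against B3LYP-D3(BJ)/def2-SVP, B3LYP-D3(BJ)/6-31G(d)//B3LYP-D3(BJ)/def2-SVP raises the barrier, counted from the separated molecules, by 3.3 kcal/mol; both barriers are in electronic energy in the gas phase. With functional and basis both changed, set against B3LYP-D3(BJ)/def2-SVP, M06-2X/def2-TZVP//B3LYP-D3(BJ)/def2-SVP raises the barrier, counted from the separated molecules, by 8.6 kcal/mol; both barriers are in electronic energy in the gas phase. The third comparison runs alike: set against B3LYP-D3(BJ)/def2-SVP, ωB97X-D/6-311+G(d,p)//B3LYP-D3(BJ)/def2-SVP raises the barrier, counted from the separated molecules, by 9.3 kcal/mol; both barriers are in electronic energy in the gas phase.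

Where does the step lead? The step has a reaction energy of 20.1 kcal/mol at B3LYP-D3(BJ)/def2-SVP in the gas phase, in electronic energy, between the minima at the two ends of the path. It also has a reaction energy of 19.2 kcal/mol at ωB97M-V/def2-TZVP//B3LYP-D3(BJ)/def2-SVP in the gas phase, in electronic energy, between the minima at the two ends of the path.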